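`c1ccc([C:5]#[N+:8][S-:9])cc1.C[C:1]#[C:7]C`

What sits on the reacting atoms? C5 carries a phenyl ring and is drawn triply bonded to N8, and N8 carries S9 at the end of the chain. C1 and C7 are alkyne carbons joined to each other, and each bears one methyl group. Partner A is `[S-:9][N+:8]#[C:5]c1ccccc1`, which bears C5, N8 and S9, and partner B is `C[C:1]#[C:7]C`, which bears C1 and C7. The step drawn here, read from left to right, is a 1,3-dipolar cycloaddition of a nitrile sulfide to an alkyne.

What has to happen? C5-C1 and S9-C7 are new bonds, and both must form for the ring to close. C5-N8 and C1-C7 are drawn as triple bonds on the left and stand inside the ring on the right. The product as drawn holds a five-membered ring with a phenyl group and two methyl groups on it.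

Before any number, what could be guessed from these structures? The forecaster reasoned that a soft, high-energy dipole with a small frontier gap should react readily, and that bending the alkyne and the dipole out of line would cost energy. The forecaster concluded that the barrier above the complex should come from the balance of the two. The forecaster reasoned that the two termini differed strongly in size, so the carbon-carbon contact should be the shorter one at the transition state and the sulfur-carbon contact the longer. From the structures one would expect C5-C1 to be further along than S9-C7 by bond order. The forecaster argued that the carbon terminus would couple more tightly with the alkyne, and that the diffuse sulfur lone pair would reach across a longer distance with less bonding.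

What has to be known first is the geometry of the saddle point. The optimised structure has lengths of 2.31 Å for C5-C1 and 2.70 Å for S9-C7 at the transition state. On the carbon-carbon contact, the forecast of 2.25 Å for C5-C1 was 0.06 Å too short, which counts as a hit. The forecast of 2.55 Å for S9-C7 was 0.15 Å too short, which counts as a hit. For scale, the ring at the end of the path has C5-C1 at 1.45 Å at the product end of the path and S9-C7 at 1.73 Å.

How far has each bond come, then? A definition comes first: by bond order is meant the Wiberg bond order in the IAO basis, by charge the IAO charge, at B3LYP-D3(BJ)/def2-SVP. The bond order of C5-C1 at the transition state, 0.24, and that of S9-C7, 0.23, are about the same. C5-C1 has covered 20% of the way to its product bond order at the transition state, and S9-C7 has covered 20% of the way to its product bond order. The blind forecast that C5-C1 would be further along than S9-C7 at the transition state does not hold: S9-C7 and C5-C1 are about equally far along at the transition state. What of the two bonds drawn triple? The saddle point has a C5-N8 bond order of 2.17 at the transition state and a C1-C7 bond order of 2.52. Where, then, does it lie between the two ends? This is an early transition state, and along the path the bonds change in one stage. Has charge moved between the partners at this point? The calculation assigns a net charge of 0.02 e on partner A at the transition state and a net charge of -0.02 e on partner B at the transition state.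

Only now the height of the step. The level is ωB97M-V/def2-TZVP//B3LYP-D3(BJ)/def2-SVP in the gas phase and the energies are given in electronic energy, unless something else is named; a barrier is counted from the complex of the two partners. How much does the answer depend on the method? On the geometries optimised at B3LYP-D3(BJ)/def2-SVP, the saddle point's and those of the minima on both sides, the barrier in electronic energy above the complex of the two partners in the gas phase comes to 18.8 kcal/mol at B3LYP-D3(BJ)/def2-SVP, 20.6 kcal/mol at B3LYP/6-31G(d), 19.8 kcal/mol at B3LYP-D3(BJ)/def2-TZVP, 18.0 kcal/mol at PBE0-D3(BJ)/def2-SVP and 21.0 kcal/mol at ωB97M-V/def2-TZVP. The blind forecast of 13.0 kcal/mol for the barrier in electronic energy above the complex of the two partners at ωB97M-V/def2-TZVP//B3LYP-D3(BJ)/def2-SVP in the gas phase was 8.0 kcal/mol too low. Does a surrounding medium matter? In the calculation, going from the gas phase to the SMD (solvation model based on density) continuum model of acetonitrile at B3LYP-D3(BJ)/def2-SVP, in electronic energy, raises the barrier, counted from the separated molecules, by 3.5 kcal/mol. Where does the step end? The calculation arrives at a -76.0 kcal/mol reaction energy in electronic energy between the minima at the two ends of the path at ωB97M-V/def2-TZVP//B3LYP-D3(BJ)/def2-SVP in the gas phase.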